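`O=[N+]([O-])/[CH:1]=[CH:2]/[CH:5]=[CH2:7].CN(C)C(=O)C[CH:3]=[O:6]`

Six atoms make the ring in which the bonds change: C1, C2, C5 and C7 of the nitrodiene `O=[N+]([O-])/[CH:1]=[CH:2]/[CH:5]=[CH2:7]`, and C3 and O6 of an aldehyde. Drawn out for one of the two aldehydes, the reaction is `O=[N+]([O-])/[CH:1]=[CH:2]/[CH:5]=[CH2:7].CN(C)C(=O)C[CH:3]=[O:6]>>CN(C)C(=O)C[C@H:3]1[CH2:7][CH:5]=[CH:2][C@@H:1]([N+](=O)[O-])[O:6]1`. C7-C3 forms and C1-O6 forms, closing the ring. C5-C2 rises to a double bond, while C7-C5 drops to a single bond, C2-C1 drops to a single bond and C3-O6 drops to a single bond. The new ring carries the nitro group on C1 and the side chain on C3.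

For a synthetic chemist, the simple swap here is at the aldehyde, with the nitrodiene left as it is. One aldehyde is `CN(C)C(=O)C[CH:3]=[O:6]`, the dimethylcarbamoyl member. The other is `[O:6]=[CH:3]Cc1cc(F)cc(F)c1`, the 3,5-difluorophenyl member. Each group sits on the methylene carbon attached to C3, and that one carbon lies between the group and the ring. What does the swap do to the barrier? Does it reach the reacting atoms at all?

What follows is electronic energy at ωB97M-V/def2-TZVP on geometries from B3LYP-D3(BJ)/def2-SVP in the gas phase, with each barrier counted from the separated molecules, wherever nothing else is named. In the calculation, going from the dimethylcarbamoyl member to the 3,5-difluorophenyl member raises the barrier in electronic energy above the separated molecules at ωB97M-V/def2-TZVP//B3LYP-D3(BJ)/def2-SVP in the gas phase by 2.1 kcal/mol, from 23.3 kcal/mol to 25.4 kcal/mol.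

Now to the transition state of each member. The dimethylcarbamoyl member has an endo transition state with a ring of six reacting atoms, and the 3,5-difluorophenyl member has an endo transition state with a ring of six reacting atoms. By bond order is meant the Wiberg bond order in the IAO basis, by charge the IAO charge, at B3LYP-D3(BJ)/def2-SVP. The changed group stands nearest to C3, and the next bond to ask about is C7-C3. Then comes C1-O6, where the aldehyde oxygen meets the carbon bearing the nitro group. How long is each bond in the two members, and what charges sit on the four atoms? The two members are about the same in the C7-C3 distance, the C1-O6 distance, the charge on C7, the charge on C1, the charge on C3 and the charge on O6, all at the transition state.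

Which of the two new bonds has come further within each member? At the transition state of the dimethylcarbamoyl member, C1-O6 is less advanced than C7-C3, and C7-C3 is further along than C1-O6 at the transition state of the 3,5-difluorophenyl member. Where along the path do these structures stand? For this step, the transition state is central in both members.

Where does the step end, once the ring is closed? The reaction energy in electronic energy between the separate, relaxed molecules of the two sides at ωB97M-V/def2-TZVP//B3LYP-D3(BJ)/def2-SVP in the gas phase for the dimethylcarbamoyl member, -31.6 kcal/mol, is lower than that for the 3,5-difluorophenyl member, -30.5 kcal/mol.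

Last comes a second look at the two barriers: the barrier in electronic energy above the separated molecules at B3LYP-D3(BJ)/def2-SVP in the gas phase for the dimethylcarbamoyl member, 16.3 kcal/mol, is lower than that for the 3,5-difluorophenyl member, 18.9 kcal/mol.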